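What can be said before any energy is known? Take the reactant `C[C:2]1=[C:6](Oc2ccccc2)[CH2:1][S:5](=O)(=O)[CH2:7]1` as drawn. The methyl group stands on C2 and the phenoxy group on C6, the two carbons of the ring double bond. Each of these carbons has a methylene neighbour, C7 beside C2 and C1 beside C6, and both methylene carbons are bonded to the sulfur S5. The reactant is a five-membered ring. The products are the diene `[CH2:7]=[C:2](C)[C:6](=[CH2:1])Oc1ccccc1` and sulfur dioxide `O=[S:5]=O`. So C1-S5 and C7-S5 break, C1-C6 and C2-C7 rise to double bonds, and C6-C2 drops to a single bond.

What should such a step cost? The forecaster pictured one transition state in which sulfur dioxide leaves with both carbon-sulfur bonds breaking. The forecaster reasoned that neither group sits on a carbon that parts from sulfur, so their effects should be secondary. The forecaster expected the barrier to sit somewhat below that of the parent ring lacking both groups.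

And the balance of the whole reaction? The forecaster judged the electronic reaction energy to be uphill, since two carbon-sulfur bonds would be traded for one extra carbon-carbon pi bond and the conjugation of the diene. The forecaster thought the loss of a tetrasubstituted double bond would add a cost, and that conjugation of the phenoxy group would give part of it back.

Any number needs its convention: what follows is electronic energy at ωB97M-V/def2-TZVP on geometries from B3LYP-D3(BJ)/def2-SVP in the gas phase wherever nothing else is named, with each barrier counted from the reactant at its lowest located minimum. How high is the saddle point? The calculation finds a barrier in electronic energy above the reactant at its lowest located minimum at ωB97M-V/def2-TZVP//B3LYP-D3(BJ)/def2-SVP in the gas phase that comes to 33.9 kcal/mol. The blind forecast of 32.0 kcal/mol for the barrier in electronic energy above the reactant at its lowest located minimum at ωB97M-V/def2-TZVP//B3LYP-D3(BJ)/def2-SVP in the gas phase was 1.9 kcal/mol too low, which counts as a hit. What separates the two sides? They stand apart by a reaction energy of 18.2 kcal/mol in electronic energy between the separate, relaxed molecules of the two sides at ωB97M-V/def2-TZVP//B3LYP-D3(BJ)/def2-SVP in the gas phase. On that quantity, the blind forecast of 17.0 kcal/mol for the reaction energy in electronic energy between the separate, relaxed molecules of the two sides at ωB97M-V/def2-TZVP//B3LYP-D3(BJ)/def2-SVP in the gas phase was 1.2 kcal/mol too low, which counts as a hit.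

What happens to the barrier once the molecules are allowed to vibrate? Zero-point energy is the vibrational energy that a molecule retains even in its lowest state. With it, the saddle point shows a barrier in electronic energy with zero-point energy above the reactant at its lowest located minimum at ωB97M-V/def2-TZVP//B3LYP-D3(BJ)/def2-SVP in the gas phase that comes to 32.0 kcal/mol. Enthalpy brings a barrier in enthalpy above the reactant at its lowest located minimum at ωB97M-V/def2-TZVP//B3LYP-D3(BJ)/def2-SVP in the gas phase that comes to 32.3 kcal/mol. Free energy brings a barrier in free energy (harmonic, 1 atm) above the reactant at its lowest located minimum at ωB97M-V/def2-TZVP//B3LYP-D3(BJ)/def2-SVP in the gas phase that comes to 31.7 kcal/mol. Does the handling of the low modes matter? Their treatment after Grimme yields a barrier in free energy (low modes after Grimme, 1 atm) above the reactant at its lowest located minimum at ωB97M-V/def2-TZVP//B3LYP-D3(BJ)/def2-SVP in the gas phase that comes to 31.7 kcal/mol. The standard state is the last thing to ask about: the harmonic route gives a barrier in free energy (harmonic, 1 M) above the reactant at its lowest located minimum at ωB97M-V/def2-TZVP//B3LYP-D3(BJ)/def2-SVP in the gas phase that comes to 31.7 kcal/mol, and the low-mode route gives a barrier in free energy (low modes after Grimme, 1 M) above the reactant at its lowest located minimum at ωB97M-V/def2-TZVP//B3LYP-D3(BJ)/def2-SVP in the gas phase that comes to 31.7 kcal/mol.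

One question remains: how much of all this depends on the method, with the structures held fixed? Keeping the structures of the saddle point and of the minima on both sides as B3LYP-D3(BJ)/def2-SVP gave them, the barrier in electronic energy above the reactant at its lowest located minimum in the gas phase is 19.5 kcal/mol at B3LYP-D3(BJ)/def2-SVP, 24.9 kcal/mol at B3LYP-D3(BJ)/def2-TZVP, 32.0 kcal/mol at PBE0-D3(BJ)/def2-TZVP, 29.0 kcal/mol at ωB97X-D/6-311+G(d,p) and 33.9 kcal/mol at ωB97M-V/def2-TZVP. Taken one at a time, in electronic energy in the gas phase, the change from B3LYP-D3(BJ)/def2-SVP to B3LYP-D3(BJ)/def2-TZVP//B3LYP-D3(BJ)/def2-SVP raises the barrier, counted from the reactant at its lowest located minimum, by 5.4 kcal/mol. Likewise, in electronic energy in the gas phase, the change from B3LYP-D3(BJ)/def2-SVP to PBE0-D3(BJ)/def2-TZVP//B3LYP-D3(BJ)/def2-SVP raises the barrier, counted from the reactant at its lowest located minimum, by 12.5 kcal/mol. Finally, in electronic energy in the gas phase, the change from B3LYP-D3(BJ)/def2-SVP to ωB97X-D/6-311+G(d,p)//B3LYP-D3(BJ)/def2-SVP raises the barrier, counted from the reactant at its lowest located minimum, by 9.5 kcal/mol.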